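`C[Si](C)(C)[C@H:8]1[CH2:9][CH:2]=[C:5]1C(F)(F)F`

A trimethylsilyl group sits on C8, which also keeps one hydrogen. The neighbouring ring carbon C5 bears a trifluoromethyl group and is joined by the ring double bond to C2. C9, the methylene of the ring, links C2 back to C8, so the ring holds four carbon atoms.

The reaction as drawn is `C[Si](C)(C)[C@H:8]1[CH2:9][CH:2]=[C:5]1C(F)(F)F>>C[Si](C)(C)/[CH:8]=[C:5](/C(F)(F)F)[CH:2]=[CH2:9]`. The step drawn here, read from left to right, is an electrocyclic ring opening of a cyclobutene.

Which bonds change? C8-C9 breaks. C5-C2 drops to a single bond, while C8-C5 and C2-C9 each rise to a double bond. The trimethylsilyl group stays on C8 and the trifluoromethyl group stays on C5.

What might the structures promise for the height of the barrier? The forecaster reasoned from the barrier of an unsubstituted cyclobutene. It thought the silyl group on C8 would weaken the breaking bond slightly and take a little off that barrier. It expected the trifluoromethyl group on C5 to leave the barrier essentially unchanged.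

Where should the transition state stand? The forecaster reasoned that C8-C9 would have stretched a good deal at the saddle point, and it judged the transition state central.

How many stages should there be? The forecaster expected a single transition state with no hidden intermediate, so the path should run in one stage.

Now the calculation, followed from the reactant end. Unless something else is named, barriers are counted from the minimum at the reactant end of the path and given in electronic energy, in the gas phase, at B3LYP-D3(BJ)/def2-SVP. Charges are IAO charges and bond orders are Wiberg bond orders in the IAO basis.

How long is C8-C9 on the climb? 5% of the way along the stretch of the path in which the bonds change, the electronic energy at B3LYP-D3(BJ)/def2-SVP in the gas phase lies 13.8 kcal/mol above the minimum at the reactant end of the path; C8-C9 measures 1.78 Å (bond order 0.91).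

Where does the transition state lie? The transition state comes at 43% of the stretch of the path in which the bonds change.

How high is that saddle point? The calculation gives a barrier that comes to 35.2 kcal/mol in electronic energy above the minimum at the reactant end of the path at ωB97M-V/def2-TZVP//B3LYP-D3(BJ)/def2-SVP in the gas phase. The path itself carries a barrier that comes to 33.5 kcal/mol in electronic energy above the minimum at the reactant end of the path at B3LYP-D3(BJ)/def2-SVP in the gas phase. The blind forecast of 30.0 kcal/mol for the barrier in electronic energy above the minimum at the reactant end of the path at B3LYP-D3(BJ)/def2-SVP in the gas phase proved 3.5 kcal/mol too low.

How far has the breaking bond gone there? The blind forecast that the transition state would be central holds: at the transition state the breaking bond stands at 45% of its change in bond order; under 40% counts as early and over 60% as late, so it is central; the per cent of the stretch measures something else, the place on the way.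

Now the shape of the path. The blind forecast that the path would run in one stage holds: the path has a single stage.

Beyond the saddle point the bond to follow is C8-C9. 74% of the way along the stretch of the path in which the bonds change, the electronic energy at B3LYP-D3(BJ)/def2-SVP in the gas phase lies 21.3 kcal/mol above the minimum at the reactant end of the path; C8-C9 measures 2.50 Å (bond order 0.21). The path goes on beyond the point at 74% of that stretch: the energy there is still 26.5 kcal/mol above the minimum at the product end of the path. The calculation gives a reaction energy that comes to -5.2 kcal/mol in electronic energy between the minima at the two ends of the path at B3LYP-D3(BJ)/def2-SVP in the gas phase.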